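`O=[C:7]([N:9]=[N+:6]=[N-:2])[c:8]1ccncc1`

The forecaster thought of one concerted shift here: the ring would slide from C7 to N9 as N2 and N6 would leave as dinitrogen.

Structures, for my own later reference. In `O=[C:7]([N:9]=[N+:6]=[N-:2])[c:8]1ccncc1` the carbonyl carbon C7 is joined to the ring carbon C8 and to N9, and the azide chain runs N9, N6, N2. Three bonds make or break: C8-N9 forms, while C8-C7 and N9-N6 break. C7-N9 rises to a double bond, and N6-N2 rises to a triple bond. The two products are `N#N` and `O=C=Nc1ccncc1`, where the ring now stands on nitrogen.

Back to the reasoning, which had two targets: a height for the step and a shape for its transition state. The forecaster reasoned that the pyridine nitrogen would draw density from the ring and make it a poorer migrating group than phenyl. That should push the barrier up a little. The forecaster argued that the favourable loss of dinitrogen would keep the barrier from getting very high. Breaking a nitrogen-nitrogen bond while the new carbon-nitrogen bond is only partly made should still cost energy. The forecaster inferred a single figure for the barrier from that balance.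

For the geometry, N9-N6 should be clearly stretched at the transition state and still unbroken. C8-N9 should still be long there. The forecaster reasoned that bond formation would trail bond breaking. The forecaster thought the drive to release dinitrogen would pull the transition state toward the reactant; the forecaster still concluded that it would be central overall.

Now the calculation, energies first. Convention for these notes: unless something else is named, an energy here is a free energy (harmonic, 1 atm) at ωB97M-V/def2-TZVP on geometries from B3LYP-D3(BJ)/def2-SVP in the gas phase, and a barrier is counted from the reactant at its lowest located minimum. Between the two sides of the equation the calculation has a reaction energy of -67.7 kcal/mol in free energy (harmonic, 1 atm) between the separate, relaxed molecules of the two sides at ωB97M-V/def2-TZVP//B3LYP-D3(BJ)/def2-SVP in the gas phase. For the height of the step it gives a barrier in free energy (harmonic, 1 atm) above the reactant at its lowest located minimum at ωB97M-V/def2-TZVP//B3LYP-D3(BJ)/def2-SVP in the gas phase that comes to 26.4 kcal/mol. The blind forecast of 28.5 kcal/mol for the barrier in free energy (harmonic, 1 atm) above the reactant at its lowest located minimum at ωB97M-V/def2-TZVP//B3LYP-D3(BJ)/def2-SVP in the gas phase lies 2.1 kcal/mol over the calculated value.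

Geometry next, beginning with the nitrogen-nitrogen bond that breaks. The optimised structures have N9-N6 measuring 1.24 Å at the reactant end of the path and then N9-N6 measuring 1.78 Å at the transition state. The forecast of 1.60 Å for N9-N6 is 0.18 Å shorter than the calculated value.

The bond between the ring and nitrogen comes next. Here the computed values are C8-N9 measuring 1.39 Å at the product end of the path and C8-N9 measuring 2.12 Å at the transition state. The forecast of 1.95 Å for C8-N9 is 0.17 Å shorter than the calculated value.

The third bond, from the ring to the carbonyl carbon, goes from C8-C7 measuring 1.49 Å at the reactant end of the path to C8-C7 measuring 1.57 Å at the transition state.

Then the electrons, with a definition to keep straight: by bond order is meant the Wiberg bond order in the IAO basis, by charge the IAO charge, at B3LYP-D3(BJ)/def2-SVP. The three bonds that form or break carry a bond order of 0.18 for C8-N9 at the transition state, a bond order of 0.78 for C8-C7 and a bond order of 0.50 for N9-N6. Beside them stand a bond order of 1.43 for C7-N9 and a bond order of 2.87 for N6-N2.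

On the atoms of the departing chain, the calculation goes from a charge of 0.36 e on N6 at the reactant end of the path to a charge of 0.15 e on N6 at the transition state. Next to it, the atom that receives the ring goes from a charge of -0.32 e on N9 at the reactant end of the path to a charge of -0.25 e on N9 at the transition state.

Last, how far each bond has come. The path has a single stage. N9-N6 stands at 66% of its change in bond order at the transition state, while C8-C7 stands at 22% of its change in bond order. C8-N9 stands at 16% of its change in bond order. Along the path C8-N9 lags behind N9-N6, and along the path C8-C7 lags behind N9-N6. The three forming and breaking bonds have made 35% of their change in bond order on average at the transition state. As for the look of the transition state, the blind forecast that the transition state would be central does not hold: the saddle point is early.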